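The bonds to be made and broken, one of each, stand between named atoms in `C[C:8]#[N+:10][C-:6](c1cccnc1)[CH:3]=[C:9](C)[CH3:4]>>C/[CH:8]=[N:10]/[C:6](c1cccnc1)=[CH:3]\[C:9](C)=[CH2:4]`: H4-C8 is the bond to make, H4-C4 the bond to break. As drawn, from left to right, this step is a [1,6] shift of hydrogen from a methyl group, cis to the dipole on the far carbon of the vinyl group, to the nitrile carbon of a C-vinyl nitrile ylide, giving a 2-azatriene. The reactant, `C[C:8]#[N+:10][C-:6]([CH:3]=[C:9](C)[CH3:4])c1cccnc1`, is a neutral molecule drawn with two formal charges, plus on N10 and minus on C6. C8 carries a methyl group and a triple bond to N10. C6 is bonded to N10, to C3 and to a pyridine ring, attached through the ring carbon one atom removed from the ring nitrogen. C3 bears one hydrogen and a double bond to C9. C9 carries two methyl groups, and the carbon of one of them is C4, which holds H4. The product, `[CH2:4]=[C:9](C)/[CH:3]=[C:6](\[N:10]=[CH:8]\C)c1cccnc1`, is drawn with no formal charges. H4 passes from C4 to C8, and C8 there bears the former H4, its methyl group and a double bond to N10. C4 becomes a methylene end, as C4-C9 rises to a double bond. C9-C3 drops to a single bond, and C3-C6 rises to a double bond. The energies are electronic, in the gas phase; the geometries come from B3LYP-D3(BJ)/def2-SVP and stay the same at both levels; by reaction energy is meant the difference between the reactant and the product, each at its lowest located minimum. The reaction energy of this step is -18.5 kcal/mol at B3LYP-D3(BJ)/def2-SVP, -23.3 kcal/mol at ωB97M-V/def2-TZVP, a shift of -4.8 kcal/mol. Among the 166 steps counted for this class, shifts run from -5.5 kcal/mol to -2.6 kcal/mol in eight cases of ten, with a median of -4.0 kcal/mol; this step is among those counted and lies inside that span. For a further step of this class, the estimate of the reaction energy at ωB97M-V/def2-TZVP is the value at B3LYP-D3(BJ)/def2-SVP less 4.0 kcal/mol, give or take 1.5 kcal/mol (how far that span reaches from its median); it is the shift's spread that the margin measures: how near either level comes to the true value is another matter. On this step: -18.5 kcal/mol less 4.0 kcal/mol gives -22.5 kcal/mol; the calculation at ωB97M-V/def2-TZVP has -23.3 kcal/mol; the two values lie 0.8 kcal/mol apart, inside the margin; if the 4.0 kcal/mol is left out, the gap comes to 4.8 kcal/mol.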